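The bonds to be made in `C1CCC(/[CH:7]=[S+:8]/[O-:9])C1.C[C:3]#[C:6]Br>>C[C:3]1=[C:6](Br)[C@@H:7](C2CCCC2)[S:8][O:9]1` are two, C7-C6 and O9-C3. None of the drawn bonds is broken outright. C7-S8 drops to a single bond, and C6-C3 drops from a triple to a double bond.

Which atoms carry these bonds? On one side stands C7, which bears one hydrogen and a cyclopentyl group and is double-bonded to S8. S8 carries O9, and as drawn S8 has a formal plus charge and O9 a formal minus charge. On the other side stands a triple bond between C3, which bears a methyl group, and C6, which bears bromine.

Which end of the triple bond goes to which atom? The product as drawn settles it: C6, the carbon with the bromine, is joined to C7, and C3, the carbon with the methyl group, is joined to O9.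

What does the new ring look like? Starting at C3, it runs through C6, C7, S8 and O9 and back to C3. It keeps a double bond between C3 and C6, with the methyl group on C3 and the bromine on C6. C7 is a ring carbon with a hydrogen and the cyclopentyl group, and it is a stereocentre as drawn. S8 has two single bonds, one to C7 and one to O9, and neither S8 nor O9 bears a formal charge in the product.

Which atoms take part at the saddle point? The reacting atoms form a ring of five atoms there, C3, C6, C7, S8 and O9, and the new bonds C7-C6 and O9-C3 belong to this one step.

How high is the barrier to this step?

Each number in a solvent rests on single points at the gas-phase geometries, in electronic energy at B3LYP-D3(BJ)/def2-SVP, and is set against the gas phase; the barrier is counted from the complex of the two partners; up to 0.5 kcal/mol counts as about the same. For the step that closes this ring, the calculation finds a barrier of 17.2 kcal/mol in the gas phase.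

Acetonitrile raises the barrier by 1.4 kcal/mol in the conductor-like model and raises it by 0.6 kcal/mol in SMD. Toluene raises the barrier by 0.7 kcal/mol in the conductor-like model and leaves it unchanged to the tenth of a kcal/mol in SMD: the second counts as about the same as in the gas phase. Of the two solvents in the conductor-like model, acetonitrile gives the higher barrier, by 0.7 kcal/mol.

By charge is meant the IAO charge. The labelled atoms are C3 and C6 of the triple bond and C7, S8 and O9 of the other partner, and the bonds changing at them are C7-C6, O9-C3, C7-S8, C6-C3 and O9-S8. The labelled atoms bear 0.33 e less charge, whatever its sign, at the transition state than at the reactant end of the path. In every 100 steps computed alike whose labelled atoms bear over 0.10 e less charge, signs aside, at the transition state, acetonitrile in the conductor-like model lowers the barrier in 31, raises it in 34 and leaves it about the same in 35: this step belongs to the 34 with the higher barrier; in SMD acetonitrile raises this step's barrier. With the geometries unchanged, a better level, ωB97M-V/def2-TZVP, gives this step a gas-phase barrier of 24.7 kcal/mol.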